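Stay at the reactant end of the path, where no bond has started to change, and take nothing on trust. The reaction as drawn is `CCS[C:5]([N-:2][N+:9]#[C:1]C)=[O:7]>>CCS[c:5]1[n:2][n:9][c:1](C)[o:7]1`. As drawn, from left to right, this step is a ring closure of an N-acyl nitrile imine to a 1,3,4-oxadiazole.

Check the drawing atom by atom. C1 bears a methyl group and is joined to N9 by a triple bond. N9 carries the formal plus charge and is bonded to N2. N2 carries the formal minus charge and is bonded to C5. C5 holds the ethylthio group and is double-bonded to O7. The atoms O7, C5, N2, N9 and C1 make an open chain on the left of the arrow. The drawn product has a five-membered ring. Its members are C1, N9, N2, C5 and O7, with the methyl group on C1 and the ethylthio group on C5. The formal charges are gone from the right-hand side, and both sides hold the same atoms.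

One new bond is drawn: C1-O7 forms and closes the ring. C5-O7 drops to a single bond, and N2-C5 rises to a double bond. C1-N9 is drawn triple on the left and stands in the ring on the right.

What the drawing leaves open is where on the path the transition state lies, how high the barrier stands and what C1-O7 looks like on the way. Any number needs its terms. The level is B3LYP-D3(BJ)/def2-SVP in the gas phase and the energies are given in electronic energy, unless something else is named; a barrier is counted from the minimum at the reactant end of the path. The bond orders are of Wiberg's kind, in the IAO basis.

Take C1-O7 on the climb: what length and what bond order does it show at this stage of the path? At 25% of the stretch of the path in which the bonds change the electronic energy at B3LYP-D3(BJ)/def2-SVP in the gas phase is 7.6 kcal/mol above the minimum at the reactant end of the path, with C1-O7 at 2.31 Å (bond order 0.19).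

Where does the transition state lie? The transition state lies at 28% of the stretch of the path in which the bonds change. And how far has the bond change come there? Judged by how far the bond change has come at the transition state, 17% (under 40% early, over 60% late), the transition state is early; the per cent of the stretch says where it lies on the way, which is another measure.

How high is the barrier, then? The calculation arrives at a barrier in electronic energy above the minimum at the reactant end of the path at B3LYP-D3(BJ)/def2-SVP in the gas phase that comes to 7.6 kcal/mol. Beside it stands a barrier in electronic energy above the minimum at the reactant end of the path at ωB97M-V/def2-TZVP//B3LYP-D3(BJ)/def2-SVP in the gas phase that comes to 5.1 kcal/mol. The path runs in one stage.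

Where along the stretch does the change in C1-O7 reach its midpoint? C1-O7 is half changed at 61% of the stretch of the path in which the bonds change.

And what does C1-O7 show on the other side of the saddle point? At 73% of the stretch of the path in which the bonds change the electronic energy at B3LYP-D3(BJ)/def2-SVP in the gas phase is 3.5 kcal/mol below the minimum at the reactant end of the path, with C1-O7 at 1.76 Å (bond order 0.69). The point at 73% of that stretch is not the path's end: its energy stands 23.6 kcal/mol above the minimum at the product end of the path. The step carries a -27.1 kcal/mol reaction energy in electronic energy between the minima at the two ends of the path at B3LYP-D3(BJ)/def2-SVP in the gas phase. B3LYP-D3(BJ)/def2-SVP puts this step's reaction energy too high: on the same geometries ωB97M-V/def2-TZVP gives -36.6 kcal/mol.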